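The forecaster worked from the drawn structures, with the bonds that change, the level and the medium beside them; it saw no energy, no length and no charge from the calculation. The reaction as drawn is `[CH2:6]=[N+:8]=[N-:1].C[C:2](C(=O)C(F)(F)F)=[CH2:4]>>C[C@:2]1(C(=O)C(F)(F)F)[N:1]=[N:8][CH2:6][CH2:4]1`. The step drawn here, read from left to right, is a 1,3-dipolar cycloaddition of a diazo compound to an alkene. Partner A is `[CH2:6]=[N+:8]=[N-:1]`, which bears N1, C6 and N8, and partner B is `[CH2:4]=[C:2](C)C(=O)C(F)(F)F`, which bears C2 and C4. In the product C6 is joined to C4 and N1 to C2, so a ring of five atoms closes. C6-C4 forms between the two methylene ends, and N1-C2 forms at the carbon that bears a methyl group and a trifluoromethyl ketone group. C6-N8 and C4-C2, drawn double in the reactants, each drop to a single bond.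

The forecaster reasoned that the trifluoromethyl ketone group should lower the acceptor orbital of the alkene. It expected the methyl group on C2 to work against that activation, but it judged that the ketone group would outweigh the methyl group. The forecaster argued that the barrier should stay appreciable, because the frontier orbitals of partner A would be only moderately matched. It expected the quaternary carbon forming at C2 to add to the cost. The forecaster concluded with one figure for the barrier.

For the geometry, the forecaster reasoned that C6-C4 should run ahead, since charge would pass to partner B at that end. The forecaster thought that N1-C2 should lag at the methyl-bearing C2, and it judged that bond to be the longer of the two. The forecaster assumed that the step would release energy, since two sigma bonds would form from pi bonds. It concluded that the saddle point should be early, with both forming bonds still longer than their final values.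

The saddle point located in the calculation is s-trans: the oxygen of the non-reacting carbonyl group on C2 lies on the side of its bond to C2 away from the double bond C4-C2. How far apart do the reacting ends stand there? The optimised structure has C6-C4 measuring 2.13 Å at the transition state. The forecast of 2.22 Å for C6-C4 proved 0.09 Å too long, which counts as a hit. At the other end of partner A the structure has N1-C2 measuring 2.55 Å. The forecast of 2.70 Å for N1-C2 proved 0.15 Å too long, which counts as a hit. For comparison, the closed ring has C6-C4 measuring 1.54 Å at the product end of the path and N1-C2 measuring 1.53 Å.

By bond order is meant the Wiberg bond order in the IAO basis, by charge the IAO charge, at B3LYP-D3(BJ)/def2-SVP. How far have the bonds come at the saddle point? The two new contacts carry a bond order of 0.41 for C6-C4 at the transition state and a bond order of 0.17 for N1-C2. The bonds already present in the partners carry a bond order of 1.28 for C6-N8, a bond order of 2.36 for N8-N1 and a bond order of 1.49 for C4-C2. C6-C4 stands at 40% of its change in bond order, and N1-C2 stands at 18% of its change in bond order. On average the two forming bonds stand at 29% of their change in bond order. The blind forecast that the transition state would be early holds: the saddle point is early. At the transition state, N1-C2 is less advanced than C6-C4, and along the path the bonds change in one stage.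

For the energetics, what follows is electronic energy with zero-point energy at ωB97M-V/def2-TZVP on geometries from B3LYP-D3(BJ)/def2-SVP in the gas phase, with each barrier counted from the complex of the two partners, wherever nothing else is named. The frontier orbitals come in two pairings. One pairing has the HOMO of partner A at -6.1 eV at B3LYP-D3(BJ)/def2-SVP and the LUMO of partner B at -2.4 eV at B3LYP-D3(BJ)/def2-SVP. The opposite pairing has the HOMO of partner B at -7.8 eV at B3LYP-D3(BJ)/def2-SVP and the LUMO of partner A at -1.4 eV at B3LYP-D3(BJ)/def2-SVP. The gap from the HOMO of partner B to the LUMO of partner A at B3LYP-D3(BJ)/def2-SVP, 6.5 eV, is larger than the gap from the HOMO of partner A to the LUMO of partner B at B3LYP-D3(BJ)/def2-SVP, 3.7 eV.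

Where does the charge stand? The carbon end of partner A shows a charge of -0.41 e on C6 at the reactant end of the path and a charge of -0.27 e on C6 at the transition state. The nitrogen end of that partner shows a charge of -0.14 e on N1 at the reactant end of the path and a charge of -0.06 e on N1 at the transition state. In partner B the pair for one alkene carbon is a charge of -0.25 e on C4 at the reactant end of the path and a charge of -0.26 e on C4 at the transition state. The pair for the other is a charge of -0.03 e on C2 at the reactant end of the path and a charge of -0.08 e on C2 at the transition state. Across the two molecules, partner A has given up 0.20 e of charge at the transition state, and partner B has taken up 0.20 e of charge at the transition state.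

What does it cost to reach this geometry? The calculation assigns 13.4 kcal/mol of electronic energy to distort partner A into its transition-state shape at B3LYP-D3(BJ)/def2-SVP in the gas phase. The other molecule needs 6.8 kcal/mol of electronic energy to distort partner B into its transition-state shape at B3LYP-D3(BJ)/def2-SVP in the gas phase. Against these costs stands an electronic interaction energy of -16.8 kcal/mol between the two distorted partners at the transition state at B3LYP-D3(BJ)/def2-SVP in the gas phase. Over the whole step the calculation has a reaction energy that comes to -26.6 kcal/mol between the minima at the two ends of the path, in electronic energy with zero-point energy at ωB97M-V/def2-TZVP//B3LYP-D3(BJ)/def2-SVP in the gas phase.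

How high is the climb? One measure of it is a barrier of 3.5 kcal/mol above the separated molecules, in electronic energy at B3LYP-D3(BJ)/def2-SVP in the gas phase. The height at the centre of this account is a barrier of 13.2 kcal/mol above the complex of the two partners, in electronic energy with zero-point energy at ωB97M-V/def2-TZVP//B3LYP-D3(BJ)/def2-SVP in the gas phase. The blind forecast of 11.0 kcal/mol for the barrier in electronic energy with zero-point energy above the complex of the two partners at ωB97M-V/def2-TZVP//B3LYP-D3(BJ)/def2-SVP in the gas phase proved 2.2 kcal/mol too low.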